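The bonds in play sit in this step: `[RhH2+:6]<-1<-2(<-[CH:7]([C@H](NC(C3CCNCC3)=[O:4])CCC(=O)OC)=[CH2:1]2)(<-[P:2](C)(C)c2c([P:5]1(C)C)cccc2)<-[OH:8]C>>[RhH+:6]<-1(<-[P:5](c2ccccc2[P:2]1(C)C)(C)C)([C@H:7]([C@H](NC(C1CCNCC1)=[O:4])CCC(OC)=O)[CH3:1])<-[OH:8]C`. C1-H6 forms, and Rh6-H6 and Rh6-C1 pass into an agostic contact. What happens here is a hydride shift from a cationic rhodium dihydride to the end carbon of a bound alkene. At the start Rh6 carries bis(dimethylphosphino)benzene and methanol. Besides H6, Rh6 carries a hydrogen of its own, and the alkene C7-C1 sits side-on. C7 bears a carbon with an amide nitrogen, whose carbonyl C-O4 group leads to a piperidine ring, and a chain ending in a methyl ester. At the start the alkene is already lined up with the bond from Rh6 to H6. This is a single step of the cycle, from a complex treated as already formed. The system bears one positive charge in all, and no counterion was included. A neural network potential named OrbMol v2 provided both energies and geometries.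

The forecast was made from the drawing, the kind of step and a note on the starting form, with no number in sight. The forecaster read a crowded cationic dihydride and judged that little reorganisation was needed, as H6 only had to slide from Rh6 to C1 while C7 stayed on the metal and became the alkyl carbon. A rhodium-hydrogen bond opposite a strong donor looked weak and the cationic charge made the alkene a good hydride acceptor, so a low barrier seemed likely, with the small methyl groups on phosphorus adding little resistance and the branched substituent on C7 slowing things only slightly. The step traded a metal-hydrogen bond and an alkene pi bond for a carbon-hydrogen bond and a stronger metal-carbon link, so the forecaster called it downhill. The open site on the alkyl hydride product seemed to limit the gain, though an agostic contact or amide oxygen O4 could partly fill it and methanol H8 could form a hydrogen bond. A downhill step with a low barrier pointed to a fairly early saddle point, with Rh6-H6 stretching only modestly.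

Now the calculation. OrbMol v2 approximates ωB97M-V/def2-TZVPD; a small network taught at that level on like steps corrected the electronic energies. One arrangement of the ligands was computed. Gas-phase electronic energy is meant, counted from the first minimum. The step has a 3.0 kcal/mol barrier. The path started from a single starting conformer. The guess for the barrier, 7.0 kcal/mol, turned out 4.0 kcal/mol too high. In one direction, forward or back, the barrier lies near the method's error. The end lies 2.7 kcal/mol below the start, and the forecast of -14.0 kcal/mol for end minus start was 11.3 kcal/mol too low. Zero-point energy is left out of the electronic energies, and a hydrogen moves in this step.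

Turning to the atoms, Rh6-H6 goes from 1.58 Å through 1.62 Å at the saddle point to 1.84 Å. For Rh6-H6 at the saddle point the guess came to 1.70 Å, 0.08 Å too long. C1-H6 is 1.18 Å after the step, and the saddle-point length of C1-H6 is left out, as the method fixes it less well. Rh6-C1 runs from 2.25 Å before the step to 2.24 Å at the transition state and to 2.32 Å after the step. Before the step C7-C1 is 1.38 Å, at the saddle point 1.42 Å, after the step 1.50 Å. Rh6-C7 runs from 2.16 Å in the transition structure to 2.08 Å after the step. Before the step Rh6-P2 is 2.24 Å, at the saddle point 2.28 Å, after the step 2.33 Å. Rh6-P5 comes to 2.32 Å in the transition structure, against 2.35 Å before the step and 2.22 Å after the step. At the end H6 and C1 are held by Rh6 in an agostic contact, which the drawing does not show. The distance H8···O4 is 1.6 Å at all three points.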